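We have four bonds to watch in `CC(=O)O[C:2]1=[CH:10][CH:12]=[C:11](C)[CH2:5][CH2:13]1.[CH2:4]=[CH2:9]>>CC(=O)O[c:2]1[cH:10][cH:12][c:11](C)[cH:5][cH:13]1.[CH3:4][CH3:9]`: H5-C5 and C13-H13 break, while H5-C4 and H13-C9 form. As drawn, from left to right, this step is a transfer of two hydrogens from a dihydroarene to an alkene, drawn as one step. The ring of the first reactant has six carbons. The ester group is attached to C2 through its oxygen, and a methyl group stands on C11. C5 and C13 are the two ring carbons that give up a hydrogen, and they are bonded to each other. C4-C9 drops to a single bond, and the ring ends as the arene of the product. How high is the saddle point between these two ends? And when somebody quotes its height, which kind of energy is meant, and from which starting point is it counted?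

Let us fix our ground: what follows is electronic energy at ωB97M-V/def2-TZVP on geometries from B3LYP-D3(BJ)/def2-SVP in the gas phase, with each barrier counted from the separated molecules, wherever nothing else is named. For the saddle point the calculation gives a barrier of 33.9 kcal/mol at ωB97M-V/def2-TZVP//B3LYP-D3(BJ)/def2-SVP in the gas phase, in electronic energy, above the separated molecules. Now we walk through the kinds of energy on the board, starting from that bare electronic number. Zero-point energy brings us to a barrier of 31.2 kcal/mol at ωB97M-V/def2-TZVP//B3LYP-D3(BJ)/def2-SVP in the gas phase, in electronic energy with zero-point energy, above the separated molecules. Enthalpy comes next, with a barrier of 30.3 kcal/mol at ωB97M-V/def2-TZVP//B3LYP-D3(BJ)/def2-SVP in the gas phase, in enthalpy, above the separated molecules. The free energy of activation is the gap in free energy between the transition state and the reactants, the quantity that enters the rate constant in transition state theory. Our free-energy entries open with a barrier of 42.0 kcal/mol at ωB97M-V/def2-TZVP//B3LYP-D3(BJ)/def2-SVP in the gas phase, in free energy (harmonic, 1 atm), above the separated molecules. The treatment of the low modes takes us to a barrier of 42.4 kcal/mol at ωB97M-V/def2-TZVP//B3LYP-D3(BJ)/def2-SVP in the gas phase, in free energy (low modes after Grimme, 1 atm), above the separated molecules. The standard state is the last thing we change, and there we stand at a barrier of 40.5 kcal/mol at ωB97M-V/def2-TZVP//B3LYP-D3(BJ)/def2-SVP in the gas phase, in free energy (low modes after Grimme, 1 M), above the separated molecules.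

All of these count from the separated molecules. Which other starting point does the path offer? The calculation also has a barrier of 37.1 kcal/mol at ωB97M-V/def2-TZVP//B3LYP-D3(BJ)/def2-SVP in the gas phase, in electronic energy, above the complex of the two partners. In free energy, the same starting point gives a barrier of 35.5 kcal/mol at ωB97M-V/def2-TZVP//B3LYP-D3(BJ)/def2-SVP in the gas phase, in free energy (low modes after Grimme, 1 M), above the complex of the two partners. Counted from the complex of the two partners the barrier in electronic energy at B3LYP-D3(BJ)/def2-SVP in the gas phase is 5.2 kcal/mol higher than counted from the separated molecules. One caution: in a basis of this size each partner borrows the other's basis functions once the two are close, which lowers the complex and the transition state by a few kcal/mol against the separated molecules (basis-set superposition).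

Where does the step lead? The step ends with a reaction energy of -36.3 kcal/mol at ωB97M-V/def2-TZVP//B3LYP-D3(BJ)/def2-SVP in the gas phase, in electronic energy, between the minima at the two ends of the path. The same path also shows a reaction energy of -39.5 kcal/mol at B3LYP-D3(BJ)/def2-SVP in the gas phase, in electronic energy, between the minima at the two ends of the path.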